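Which way round does the diazo compound `CCC(C)=[N+]=[N-]` add to the alkyne `C#COC`?

Let us begin with what the drawings show. In `CC[C:8](C)=[N+:6]=[N-:2]` the carbon C8 carries an ethyl and a methyl group, and it is bonded to N6, which is bonded in turn to the terminal nitrogen N2. In `CO[C:5]#[CH:1]` the triple bond joins C1, which carries a hydrogen, to C5, which carries the methoxy group. The diazo compound offers C8 and N2 as its two ends, and the alkyne offers C1 and C5, so there are two ways to pair them.

On the path called substituted carbon at nitrogen, C8-C1 forms and N2-C5 forms: `CC[C:8](C)=[N+:6]=[N-:2].CO[C:5]#[CH:1]>>CC[C@:8]1(C)[N:6]=[N:2][C:5](OC)=[CH:1]1`. The methoxy-bearing carbon ends up bonded to N2. On the path called substituted carbon at carbon, C8-C5 forms and N2-C1 forms: `CC[C:8](C)=[N+:6]=[N-:2].CO[C:5]#[CH:1]>>CC[C@:8]1(C)[N:6]=[N:2][CH:1]=[C:5]1OC`. Here the methoxy-bearing carbon ends up bonded to C8. The ring drawn in each product has five atoms, and in each C8-N6 drops to a single bond and C1-C5 drops to a double bond.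

Now for what one would expect from these structures. The forecaster reasoned that the methoxy oxygen would push electron density onto the remote carbon C1. It thought that C1 would then be the nucleophilic end of the alkyne and that C5 would be the electrophilic end. The forecaster judged that C8 would be the nucleophilic end of the diazo compound and that N2 would be its electrophilic end. It reasoned that the substituted carbon at carbon path would pair the complementary ends, with N2 meeting C1 and C8 meeting C5. The forecaster argued that the other path would force like onto like, a mismatch that should raise its barrier. The forecaster judged that the electronic preference would outweigh the penalty from the ethyl and methyl groups on C8. The forecaster expected that the substituted carbon at carbon path would have the lower barrier, and it guessed a definite gap between the two.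

Unless something else is named, an energy here is an electronic energy at ωB97M-V/def2-TZVP on geometries from B3LYP-D3(BJ)/def2-SVP in the gas phase, and a barrier is counted from the separated molecules. As for the ordering of the two barriers, the blind forecast that the substituted carbon at carbon path would have the lower barrier holds: the barrier in electronic energy above the separated molecules at ωB97M-V/def2-TZVP//B3LYP-D3(BJ)/def2-SVP in the gas phase on the substituted carbon at carbon path, 9.9 kcal/mol, is lower than that on the substituted carbon at nitrogen path, 13.0 kcal/mol. The blind forecast of 3.0 kcal/mol for the gap by which the substituted carbon at carbon path would lie below the other, both barriers taken in electronic energy above the separated molecules at ωB97M-V/def2-TZVP//B3LYP-D3(BJ)/def2-SVP in the gas phase, came out 0.1 kcal/mol too small, which counts as a hit.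

In the calculation itself, the barrier in electronic energy above the separated molecules at ωB97M-V/def2-TZVP//B3LYP-D3(BJ)/def2-SVP in the gas phase of the substituted carbon at carbon path lies 3.1 kcal/mol below that of the substituted carbon at nitrogen path. The substituted carbon at carbon path is favoured over the substituted carbon at nitrogen path, of the paths computed.

You may also ask about the two rings once they exist, drawn as `CC[C@@]1(C)C=C(OC)N=N1` and `CC[C@]1(C)N=NC=C1OC`: the reaction energy in electronic energy between the separate, relaxed molecules of the two sides at ωB97M-V/def2-TZVP//B3LYP-D3(BJ)/def2-SVP in the gas phase on the substituted carbon at nitrogen path, -69.5 kcal/mol, is higher than that on the substituted carbon at carbon path, -71.0 kcal/mol. A second reading of the two barriers comes from the method that supplied the geometries: the barrier in electronic energy above the separated molecules at B3LYP-D3(BJ)/def2-SVP in the gas phase on the substituted carbon at nitrogen path, 9.4 kcal/mol, is higher than that on the substituted carbon at carbon path, 6.9 kcal/mol.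

Now let us walk up to the transition states themselves. Each path brings five reacting atoms into a ring there, the same atoms C8, N6, N2, C1 and C5, joined in a different way. We need one definition before comparing them: by bond order is meant the Wiberg bond order in the IAO basis, by charge the IAO charge, at B3LYP-D3(BJ)/def2-SVP. What the two have in common comes next. The transition state is early in both paths. The two paths are about the same in the mean share of their change in bond order that the two forming bonds have made, the charge on C8 and the synchronicity, all at the transition state.

Let us spend our attention on the atoms that differ in their partners, starting with the two alkyne carbons. The substituted carbon at nitrogen path shows 0.10 e on C5 at the transition state of the substituted carbon at nitrogen path and -0.34 e on C1. The substituted carbon at carbon path shows 0.10 e on C5 at the transition state of the substituted carbon at carbon path and -0.36 e on C1. Now look at the terminal nitrogen of the diazo compound. The charge on N2 at the transition state of the substituted carbon at nitrogen path, -0.15 e, is more negative than that at the transition state of the substituted carbon at carbon path, -0.10 e.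

Does the charge on N2 at the transition state go along with the barrier?

In this pair the lower barrier in electronic energy above the separated molecules at ωB97M-V/def2-TZVP//B3LYP-D3(BJ)/def2-SVP in the gas phase goes with the less negative charge on N2 at the transition state.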